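`O/[N:6]=[CH:8]/[N:1]1C[CH2:7]1`

A hydroxyl group sits on N6, C8 carries one hydrogen, and C8 is also bonded to N1, the nitrogen of a three-membered ring: `O/[N:6]=[CH:8]/[N:1]1C[CH2:7]1>>O[N:6]1[CH:8]=[N:1]C[CH2:7]1`. The bonds that change in this step: a carbon-nitrogen bond forms, a carbon-nitrogen bond breaks, a carbon-nitrogen single bond becomes a double bond and a carbon-nitrogen double bond becomes a single bond; the members of its class, steps that start from one molecule, drawn from two public data sets and recomputed here, share this pattern. Of a structure only the changing bonds, and which of them have an atom in common, decide on membership; 9 non-hydrogen atoms is the largest member's size. The reactant is a single molecule with one ring, and that ring holds N1, C7 and another methylene carbon. C7 bears two hydrogens and N1 bears none, its three bonds going to the two ring carbons and to C8. In the reactant, C7 and N6 are linked through N1 and C8 by a path of three bonds: C7-N1, C8-N1 and N6-C8. In the step, C7-N1 breaks, which opens the three-membered ring, and C7-N6 forms. C8-N1 rises to a double bond, and N6-C8 drops to a single bond. At the saddle point, the reacting atoms N1, C7, N6 and C8 form a ring of four atoms. The product has a new five-membered ring, closed by C7-N6. In that ring, N6 bears the hydroxyl group, C7 and C8, and N1 is a ring nitrogen with two neighbours, joined to C8 by the double bond. Geometries from B3LYP-D3(BJ)/def2-SVP; on them electronic energies in the gas phase, barriers from the minimum at the reactant end of the path. The barrier of this step: 55.1 kcal/mol at M06-2X/def2-TZVP; 51.2 kcal/mol at ωB97M-V/def2-TZVP; the move, -3.9 kcal/mol. Its class, 83 steps computed alike, has a median of -1.7 kcal/mol for that change, with eight of ten from -2.7 kcal/mol to -1.2 kcal/mol: this step lies under the lower end of that span. Take the barrier at M06-2X/def2-TZVP of a next step computed alike and add the median of its class; the barrier at ωB97M-V/def2-TZVP should lie within 1.0 kcal/mol of that: in the class itself that held for eight of ten or more of the steps. Two distances for this step: 3.9 kcal/mol between its barriers at M06-2X/def2-TZVP and at ωB97M-V/def2-TZVP as they stand, 2.2 kcal/mol once the median is added (53.4 kcal/mol): the latter is outside the allowance. This step belongs to the 83 steps counted.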